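What exactly is "the barrier" of this step, when one saddle point seems to carry several numbers?

Begin with the ring of atoms in which the bonds change, and read it off the reaction as drawn: `C=CC[N+:2](=[CH2:5])[O-:4].CC(C)(C)[C:9]#[CH:7]>>C=CC[N:2]1[CH2:5][C:9](C(C)(C)C)=[CH:7][O:4]1`. Five atoms make that ring: C5, N2 and O4 from the nitrone, C9 and C7 from the alkyne. The step drawn here, read from left to right, is a 1,3-dipolar cycloaddition of a nitrone to an alkyne. Two bonds form, C5-C9 and O4-C7. C5-N2 drops to a single bond, and the triple bond C9-C7 stands as a double bond in the product. The tert-butyl group stays on C9, and the allyl group stays on N2.

So much can be read from the drawing. An energy for the saddle point is another matter, and three questions stand open. From where is the climb counted? What happens to the number when the level changes and the geometries stay? What happens when a continuum medium surrounds the molecules? Let us take them in turn, and fix a convention beforehand. Here the level is ωB97M-V/def2-TZVP//B3LYP-D3(BJ)/def2-SVP in the gas phase, energies are told in electronic energy and a barrier is measured from the separated molecules, save where something else is named.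

On that footing the step has a 13.6 kcal/mol barrier at ωB97M-V/def2-TZVP//B3LYP-D3(BJ)/def2-SVP in the gas phase, in electronic energy, above the separated molecules. The same saddle point also carries an 18.7 kcal/mol barrier at ωB97M-V/def2-TZVP//B3LYP-D3(BJ)/def2-SVP in the gas phase, in electronic energy, above the complex of the two partners. How far apart do the two zeros lie? Counted from the complex of the two partners the barrier in electronic energy at B3LYP-D3(BJ)/def2-SVP in the gas phase is 7.0 kcal/mol higher than counted from the separated molecules. One caution: in a basis of this size each partner borrows the other's basis functions once the two are close, which lowers the complex and the transition state by a few kcal/mol against the separated molecules (basis-set superposition).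

Now for the level of theory. The structures stay where they are, and only the energy evaluation changes. Keeping the structures of the saddle point and of the minima on both sides as B3LYP-D3(BJ)/def2-SVP gave them, the barrier in electronic energy above the separated molecules in the gas phase is 8.8 kcal/mol at B3LYP-D3(BJ)/def2-SVP, 13.1 kcal/mol at M06-2X/6-311+G(d,p), 11.3 kcal/mol at PBE0-D3(BJ)/def2-TZVP, 11.0 kcal/mol at ωB97X-D/def2-SVP and 13.6 kcal/mol at ωB97M-V/def2-TZVP. Three of these can also be read as shifts against the level that made the geometries, so take them one at a time. Set against B3LYP-D3(BJ)/def2-SVP, M06-2X/6-311+G(d,p)//B3LYP-D3(BJ)/def2-SVP raises the barrier, counted from the separated molecules, by 4.3 kcal/mol; both barriers are in electronic energy in the gas phase. In the same way, set against B3LYP-D3(BJ)/def2-SVP, PBE0-D3(BJ)/def2-TZVP//B3LYP-D3(BJ)/def2-SVP raises the barrier, counted from the separated molecules, by 2.5 kcal/mol; both barriers are in electronic energy in the gas phase. Likewise, set against B3LYP-D3(BJ)/def2-SVP, ωB97X-D/def2-SVP//B3LYP-D3(BJ)/def2-SVP raises the barrier, counted from the separated molecules, by 2.2 kcal/mol; both barriers are in electronic energy in the gas phase.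

Last comes the medium, with two solvents in two continuum models each. The barrier, counted from the separated molecules, rises by 3.4 kcal/mol on the way from the gas phase into a conductor-like polarizable continuum model of acetonitrile, at B3LYP-D3(BJ)/def2-SVP, in electronic energy, while the barrier, counted from the separated molecules, rises by 2.7 kcal/mol on the way from the gas phase into the SMD (solvation model based on density) continuum model of acetonitrile, at B3LYP-D3(BJ)/def2-SVP, in electronic energy. In the other solvent, the barrier, counted from the separated molecules, rises by 1.8 kcal/mol on the way from the gas phase into a conductor-like polarizable continuum model of toluene, at B3LYP-D3(BJ)/def2-SVP, in electronic energy, while the barrier, counted from the separated molecules, rises by 1.6 kcal/mol on the way from the gas phase into the SMD (solvation model based on density) continuum model of toluene, at B3LYP-D3(BJ)/def2-SVP, in electronic energy.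

Where does the step lead? The step shows a reaction energy of -42.9 kcal/mol at B3LYP-D3(BJ)/def2-SVP in the gas phase, in electronic energy, between the minima at the two ends of the path. The path ends with a reaction energy of -45.2 kcal/mol at ωB97M-V/def2-TZVP//B3LYP-D3(BJ)/def2-SVP in the gas phase, in electronic energy, between the minima at the two ends of the path.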